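Which bonds must be made and broken in the step `O=[N+]([O-])c1ccc([C:6]#[N+:3][O-:4])cc1.CS[CH:5]=[CH2:9]>>CS[C@@H:5]1[C:6](c2ccc([N+](=O)[O-])cc2)=[N:3][O:4][CH2:9]1`, and what sits at the reacting atoms?

As drawn, from left to right, this step is a 1,3-dipolar cycloaddition of a nitrile oxide to an alkene.

Two bonds have to be made: C6-C5, from the nitrile oxide carbon to the sulfur-bearing alkene carbon, and O4-C9, from the oxide oxygen to the terminal alkene carbon. Neither molecule loses an atom. C6-N3, drawn as a triple bond in the nitrile oxide, is a double bond in the product, and C5-C9 drops to a single bond. C6 bears a benzene ring, which carries a nitro group para to C6. N3 carries a formal positive charge and O4, bonded to it, a formal negative charge; in the product both atoms are drawn uncharged. The partner is methyl vinyl sulfide: C5 bears one hydrogen and the sulfur of the methylthio group, and C9 bears two hydrogens. The product is an isoxazoline, a ring of five atoms with one oxygen, one nitrogen and three carbons. In it C5 is a stereocentre, drawn as one enantiomer, and C9 is a methylene group bonded to O4, while C6 is the ring's only carbon with a double bond.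

All barriers rest on electronic energies from B3LYP-D3(BJ)/def2-SVP; every barrier is taken from the separated molecules; the structures are the gas-phase ones throughout, and a solvent model is laid on them in single-point calculations. This step's barrier stands at 10.8 kcal/mol in the gas phase and at 11.9 kcal/mol in a conductor-like polarizable continuum model of toluene; that makes a shift of +1.1 kcal/mol. Among the steps counted for the class, 1,540 in all, a median shift of +0.9 kcal/mol is found, and a span of +0.5 kcal/mol to +1.5 kcal/mol for eight of ten; this step is one of the counted; it lies within that span. Turning to a further step of this class, to get the barrier in the conductor-like model of toluene, add 0.9 kcal/mol to the one in the gas phase, plus or minus 0.6 kcal/mol, the span's greatest distance from the median; the margin is as wide as the shift scatters in the class and says nothing of a model's accuracy; the margin of this class is larger than half of its median shift (0.6 kcal/mol against 0.9 kcal/mol): in eight of ten counted steps the barrier shifts the same way, by +0.5 kcal/mol at one end and +1.5 kcal/mol at the other. Carried out on this step, the rule gives 10.8 kcal/mol plus 0.9 kcal/mol, that is 11.7 kcal/mol, while the conductor-like model of toluene gives 11.9 kcal/mol, a distance of 0.2 kcal/mol, inside the margin; with nothing added the gap would be 1.1 kcal/mol.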